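`COc1ccc([CH:6]=[N+:9]=[N-:4])cc1.C[C:8]#[C:7]Br`

The diazo carbon C6 carries one hydrogen and an aromatic ring with a methoxy group para to the point of attachment, while the alkyne carbons carry a methyl group on C8 and a bromine on C7: `COc1ccc([CH:6]=[N+:9]=[N-:4])cc1.C[C:8]#[C:7]Br>>COc1ccc([C@H:6]2[N:9]=[N:4][C:8](C)=[C:7]2Br)cc1`. As drawn, from left to right, this step is a 1,3-dipolar cycloaddition of a diazo compound to an alkyne.

The diazo partner is `COc1ccc([CH:6]=[N+:9]=[N-:4])cc1`. Its reacting chain runs from C6 through N9 to N4, with a formal plus charge on the middle atom N9 and a formal minus charge on the end atom N4. C6 is joined to N9 by a double bond and is bonded directly to the aromatic ring. The alkyne partner is `C[C:8]#[C:7]Br`. C7 and C8 share the triple bond, and each has one substituent and no hydrogen.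

Two bonds form in this step. C6-C7 joins the diazo carbon to the alkyne carbon that bears bromine, and N4-C8 joins the end nitrogen to the alkyne carbon that bears the methyl group. No bond breaks as drawn. C6-N9 drops to a single bond, and C7-C8 changes from a triple bond to a double bond. At the saddle point the reacting atoms form a ring of five atoms.

The product `COc1ccc([C@H:6]2[N:9]=[N:4][C:8](C)=[C:7]2Br)cc1` has a new five-membered ring made up of C6, N9, N4, C8 and C7. C6 now bears four different groups, namely hydrogen, the aromatic ring, N9 and C7, and it is drawn with one defined hand. The formal charges on N9 and N4 are gone.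

Both barriers are electronic energies in the gas phase, counted from the separated molecules, on geometries from B3LYP-D3(BJ)/def2-SVP. At B3LYP-D3(BJ)/def2-SVP this step's barrier is 11.3 kcal/mol, at B3LYP-D3(BJ)/def2-TZVP 13.2 kcal/mol: a move by +1.9 kcal/mol. Over 226 steps of the class, computed alike, that change has a median of +2.8 kcal/mol; its middle eight tenths run from +1.8 kcal/mol to +4.6 kcal/mol: this step lies inside that span. For a next step of this class computed alike: add the class's median to the barrier at B3LYP-D3(BJ)/def2-SVP and allow for 1.8 kcal/mol: so near the sum came to the barrier at B3LYP-D3(BJ)/def2-TZVP in eight of ten or more of these steps. Tried on this step: 14.1 kcal/mol expected, 13.2 kcal/mol found at B3LYP-D3(BJ)/def2-TZVP: off by 0.9 kcal/mol, inside the allowance.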